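The starting molecule `O[CH:9]1[O:3][CH2:5][O:6]1` holds two carbons and two oxygens joined alternately. C9 carries a hydroxyl group and one hydrogen and is bonded to both O3 and O6. C5 is a methylene carbon, bonded to the same two oxygens and bearing nothing else.

What has to change to reach `O[CH:9]=[O:3]` and `[O:6]=[CH2:5]`? The bond C9-O6 breaks and the bond C5-O3 breaks. The bond C9-O3 rises to a double bond, and C5-O6 rises to a double bond. One fragment keeps the hydroxyl group on C9 and the other keeps the methylene carbon with O6. At the saddle point the reacting atoms C9, O3, C5 and O6 form a ring of four atoms.

How high is the climb to that saddle point, and how does the answer depend on the level that is asked? A convention comes before any energy: the level is B3LYP-D3(BJ)/def2-SVP in the gas phase and the energies are given in electronic energy, unless something else is named; a barrier is counted from the minimum at the reactant end of the path. The saddle point and the minima on both sides of it were optimised at that level, and every other level is a single point on those geometries.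

What does the geometry's own level give for the climb? The calculation gives a 29.7 kcal/mol barrier in electronic energy above the minimum at the reactant end of the path at B3LYP-D3(BJ)/def2-SVP in the gas phase.

What do the other three levels give for the same climb? The calculation gives a 29.8 kcal/mol barrier in electronic energy above the minimum at the reactant end of the path at B3LYP/def2-SVP//B3LYP-D3(BJ)/def2-SVP in the gas phase. Next comes a 34.2 kcal/mol barrier in electronic energy above the minimum at the reactant end of the path at M06-2X/def2-TZVP//B3LYP-D3(BJ)/def2-SVP in the gas phase. The third single point gives a 31.2 kcal/mol barrier in electronic energy above the minimum at the reactant end of the path at ωB97M-V/def2-TZVP//B3LYP-D3(BJ)/def2-SVP in the gas phase.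

What separates the two ends of the path? The calculation gives a reaction energy in electronic energy between the minima at the two ends of the path at B3LYP-D3(BJ)/def2-SVP in the gas phase that comes to -14.4 kcal/mol. Beside it stands a reaction energy in electronic energy between the minima at the two ends of the path at B3LYP/def2-SVP//B3LYP-D3(BJ)/def2-SVP in the gas phase that comes to -14.9 kcal/mol. Then comes a reaction energy in electronic energy between the minima at the two ends of the path at M06-2X/def2-TZVP//B3LYP-D3(BJ)/def2-SVP in the gas phase that comes to -8.1 kcal/mol. The remaining level gives a reaction energy in electronic energy between the minima at the two ends of the path at ωB97M-V/def2-TZVP//B3LYP-D3(BJ)/def2-SVP in the gas phase that comes to -10.3 kcal/mol.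

How does each level move the barrier against the geometry's own? Set against B3LYP-D3(BJ)/def2-SVP, B3LYP/def2-SVP//B3LYP-D3(BJ)/def2-SVP moves the barrier, counted from the minimum at the reactant end of the path, by 0.1 kcal/mol, which counts as about the same, both in electronic energy in the gas phase. Set against B3LYP-D3(BJ)/def2-SVP, M06-2X/def2-TZVP//B3LYP-D3(BJ)/def2-SVP raises the barrier, counted from the minimum at the reactant end of the path, by 4.6 kcal/mol, both in electronic energy in the gas phase. Set against B3LYP-D3(BJ)/def2-SVP, ωB97M-V/def2-TZVP//B3LYP-D3(BJ)/def2-SVP raises the barrier, counted from the minimum at the reactant end of the path, by 1.5 kcal/mol, both in electronic energy in the gas phase.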